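What has to happen to the bonds when `c1coc([C:6]([CH:8]=[CH2:9])=[O:7])c1.C1C[CH:3]=[CH:5]O1>>c1coc([C:6]2=[CH:8][CH2:9][C@H:3]3CCO[C@H:5]3[O:7]2)c1` runs from left to right?

Two new bonds have to be made, C9-C3 and O7-C5, and four existing bonds change their order. The step drawn here, read from left to right, is a hetero-Diels-Alder reaction of a heterodiene with an alkene.

The heterodiene is `[CH2:9]=[CH:8][C:6](=[O:7])c1ccco1`. Its four reacting atoms run O7, C6, C8, C9: O7 is double-bonded to C6, C6 is singly bonded to C8, and C8 is double-bonded to C9, a methylene end. Beyond this chain, C6 carries a furan ring, attached through the ring carbon next to the furan oxygen, and C8 carries one hydrogen.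

The alkene is `[CH:3]1=[CH:5]OCC1`, a five-membered ring that holds one oxygen and two methylene groups. Its double bond is C3-C5. C5 bears the ring oxygen and one hydrogen, while C3 bears one of the methylene groups and one hydrogen.

Now join the two molecules. The methylene end C9 meets C3, which gives the new bond C9-C3, and O7 meets C5, which gives the new bond O7-C5. C3-C5 drops to a single bond. Within the heterodiene, C6-O7 drops to a single bond, C9-C8 drops to a single bond, and C8-C6 rises to a double bond.

The product is `[CH:8]1=[C:6](c2ccco2)[O:7][C@@H:5]2OCC[C@@H:3]2[CH2:9]1`. Its new six-membered ring holds O7, C6, C8, C9, C3 and C5, and it is fused to the five-membered ring along C3-C5. C5 now bears two oxygens, and C6 keeps the furan ring.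

Counted from the separated molecules: electronic energies, gas phase, geometries from B3LYP-D3(BJ)/def2-SVP throughout. The path computed for this step runs through the exo saddle point, though the endo one is lower in energy.

This step's barrier is 11.6 kcal/mol at B3LYP-D3(BJ)/def2-SVP and 18.3 kcal/mol at ωB97M-V/def2-TZVP: it moves by +6.7 kcal/mol.

The class's own record, 153 steps computed alike: a median move of +7.1 kcal/mol, eight of ten from +6.2 kcal/mol to +8.0 kcal/mol: this step lies inside that span.

In eight of ten or more of these steps the class's median, added to the barrier at B3LYP-D3(BJ)/def2-SVP, gave the barrier at ωB97M-V/def2-TZVP to within 0.9 kcal/mol: on a next step of the class computed alike allow for that much.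

For this step too the sum came within the allowance: 18.7 kcal/mol, 0.4 kcal/mol from its barrier at ωB97M-V/def2-TZVP.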